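Bonds made and broken in `C[C:8](=O)[CH:2](C)[CH2:9][C:4](C)(N)[OH:7]>>C[C:4](N)=[O:7].C[CH:2]=[CH2:9].C[CH:8]=O`: C8-H7 forms; O7-H7, C4-C9 and C2-C8 each break. On top of these four, C4-O7 rises to a double bond and C2-C9 rises to a double bond. One molecule, `CC(=O)C(C)CC(C)(N)O`, goes to three: `CC(N)=O`, `C=CC` and `CC=O`.

Reading the labelled structure. C4 carries a methyl group, an amino group, the hydroxyl oxygen O7 and the methylene C9. C9 is bonded to C2, which carries a methyl group and the acetyl carbon C8. H7 sits on O7 in the reactant and on C8 in the product. Going round H7, O7, C4, C9, C2, C8 and back to H7 gives a ring of six reacting atoms, so every changing bond is an edge of that ring.

Questions for myself. How stretched are the two carbon-carbon bonds at the saddle point? Where is H7 between O7 and C8? Does the hydrogen transfer keep up with the carbon-carbon cleavages?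

For the geometry, the calculation gives 1.48 Å for C8-H7 and 1.13 Å for O7-H7 and 2.16 Å for C4-C9 and 2.22 Å for C2-C8 at the transition state.

To turn lengths into how far each bond has come I need a definition: by bond order is meant the Wiberg bond order in the IAO basis, by charge the IAO charge, at B3LYP-D3(BJ)/def2-SVP on the data set's geometries. For the hydrogen transfer, the calculation finds that O7-H7 has made 37% of its change in bond order at the transition state, and C8-H7 has made 36% of its change in bond order. In the same picture, at the transition state, O7-H7 and C8-H7 are about equally far along. For the two carbon-carbon bonds, C4-C9 has made 58% of its change in bond order at the transition state, and C2-C8 has made 66% of its change in bond order. Setting the carbon skeleton against the hydrogen: at the transition state, C4-C9 is further along than O7-H7, and C2-C8 is further along than C8-H7 at the transition state.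

What about the two bonds gaining double-bond character? The calculation gives a bond order of 1.23 for C4-O7 at the transition state and a bond order of 1.43 for C2-C9.

Where does the charge sit around the breaking C4-C9 bond? The calculation puts a charge of 0.39 e on C4 and a charge of -0.37 e on C9.

Does the saddle point look like the reactant or like the products? The calculation finds that on average the four forming and breaking bonds stand at 49% of their change in bond order at the transition state, and the transition state is central.

Now the energies, with the convention noted once: the level is B3LYP-D3/TZVP in the gas phase and the energies are given in electronic energy, unless something else is named; a barrier is counted from the reactant as the data set optimised it on its own. The RGD1 data set gives the energies, at B3LYP-D3/TZVP; ours, on the set's geometries, are the bond orders and charges, at B3LYP-D3(BJ)/def2-SVP; the set assigned the saddle point to this reaction with a trained classifier, and it reports no path followed from it at a DFT level. How high is the climb with three bonds breaking in one step? The calculation gives a barrier in electronic energy at B3LYP-D3/TZVP in the gas phase (above the reactant as the data set optimised it on its own) that comes to 78.9 kcal/mol. How do the two sides compare? The calculation gives a 21.2 kcal/mol reaction energy in electronic energy at B3LYP-D3/TZVP in the gas phase (between the molecules of the two sides, each as the data set optimised it on its own). For the way back, three molecules joining into one, the calculation gives a reverse barrier in electronic energy at B3LYP-D3/TZVP in the gas phase (above the separate products, each as the data set optimised it on its own) that comes to 57.7 kcal/mol.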